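Study notes on one step, reading the drawing before any numbers: `O=C1CC[N+:6](=[CH2:9])[N-:7]1.C[Si](C)(C)[C:1]#[CH:5]>>C[Si](C)(C)[C:1]1=[CH:5][N:7]2C(=O)CC[N:6]2[CH2:9]1`. On the alkyne, C1 carries the trimethylsilyl group and C5 carries a single hydrogen. On the other partner, C9 is a methylene end attached to N6, which bears the formal plus charge. N7 bears the formal minus charge and sits next to the carbonyl group. Both nitrogens belong to a five-membered ring, which also holds the carbonyl carbon and two methylene carbons.

Two bonds form: C9-C1 and N7-C5. C9-N6 drops to a single bond, and C1-C5, triple as drawn, is double in the product. The trimethylsilyl group stays on C1, which is bonded to C9 in the product, while C5 keeps its hydrogen and is bonded to N7. The formal charges are gone from the drawing, and a second five-membered ring shares the nitrogen-nitrogen bond with the old one.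

The step drawn here, read from left to right, is a 1,3-dipolar cycloaddition of an azomethine imine to an alkyne.

Open questions for these notes: how high is the saddle point at the level where it was found, and what number does each other level give for it? What happens to the reaction energy from level to level?

The saddle point and the minima on both sides were optimised at B3LYP-D3(BJ)/def2-SVP, and every other level here is a single point on those geometries. Convention for these notes: what follows is electronic energy at B3LYP-D3(BJ)/def2-SVP in the gas phase wherever nothing else is named, with each barrier counted from the separated molecules. The climb to the saddle point comes out as a 3.6 kcal/mol barrier at B3LYP-D3(BJ)/def2-SVP in the gas phase, in electronic energy, above the separated molecules. For the reaction as a whole, the calculation finds a reaction energy of -56.1 kcal/mol at B3LYP-D3(BJ)/def2-SVP in the gas phase, in electronic energy, between the separate, relaxed molecules of the two sides.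

Now the other basis sets, one after another. The next single point yields a 3.1 kcal/mol barrier at B3LYP-D3(BJ)/6-31G(d)//B3LYP-D3(BJ)/def2-SVP in the gas phase, in electronic energy, above the separated molecules. For the two sides of the reaction, it yields a reaction energy of -54.7 kcal/mol at B3LYP-D3(BJ)/6-31G(d)//B3LYP-D3(BJ)/def2-SVP in the gas phase, in electronic energy, between the separate, relaxed molecules of the two sides. Going from B3LYP-D3(BJ)/def2-SVP to B3LYP-D3(BJ)/6-31G(d)//B3LYP-D3(BJ)/def2-SVP, in electronic energy in the gas phase, moves the barrier, counted from the separated molecules, by 0.5 kcal/mol, which counts as about the same.

Then the remaining basis set. This single point comes to a 7.7 kcal/mol barrier at B3LYP-D3(BJ)/def2-TZVP//B3LYP-D3(BJ)/def2-SVP in the gas phase, in electronic energy, above the separated molecules. For the two sides of the reaction, it comes to a reaction energy of -46.6 kcal/mol at B3LYP-D3(BJ)/def2-TZVP//B3LYP-D3(BJ)/def2-SVP in the gas phase, in electronic energy, between the separate, relaxed molecules of the two sides. Going from B3LYP-D3(BJ)/def2-SVP to B3LYP-D3(BJ)/def2-TZVP//B3LYP-D3(BJ)/def2-SVP, in electronic energy in the gas phase, raises the barrier, counted from the separated molecules, by 4.1 kcal/mol.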